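Note to self, groups at the reacting atoms, read straight off the drawing: `C[N-:2][N+:6]#[C:3]C(F)(F)F` carries a methyl group on N2 and a trifluoromethyl group on C3, with N6 as the middle atom of the chain between them. Its partner, `CC(=O)[C:5]#[CH:7]`, carries an acetyl group on C5, and C7, the other end of its triple bond, has a hydrogen. The product side is a single molecule, `CC(=O)[c:5]1[c:3](C(F)(F)F)[n:6][n:2](C)[cH:7]1`.

As drawn, from left to right, this step is a 1,3-dipolar cycloaddition of a nitrile imine to an alkyne.

Formal charges first: the nitrile imine is neutral overall, with a minus on N2 and a plus on N6, while the alkyne and the product carry none. Two bonds form, and the drawing fixes which ends pair up. C3-C5 is new, joining the carbon with the trifluoromethyl group to the carbon with the acetyl group. N2-C7 is new too, joining the nitrogen with the methyl group to the alkyne carbon with the hydrogen. Neither molecule loses an atom, and no link between two atoms is gone. C3-N6 and C5-C7 are triple bonds on the left side and ring bonds on the product side. The product's ring has five atoms, running C5, C3, N6, N2, C7, and the trifluoromethyl and acetyl groups stand on neighbouring ring carbons.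

Energies, geometries and harmonic frequencies alike come from B3LYP-D3(BJ)/def2-SVP, gas phase; both reaction energies are differences between the separate, relaxed molecules of the two sides, product side less reactant side; in this class two molecules become one. The correction of this step is +6.1 kcal/mol: its reaction energy is -122.2 kcal/mol in electronic energy and -116.1 kcal/mol with zero-point energy. Zero-point energy is what vibrations hold even at absolute zero; two molecules end as one, so free motion has turned into further vibrations, and the product side holds more zero-point energy. For the 22,029 computed steps of whatever class in which two molecules become one, the largest with 28 non-hydrogen atoms, the corrections centre on a median of +4.5 kcal/mol, with four in five between +3.4 kcal/mol and +5.6 kcal/mol; for a similar step of a class not counted here: add 4.5 kcal/mol to its electronic reaction energy; margin 1.1 kcal/mol. That margin comes from the classes counted, most of them cycloadditions, and holds less often outside them. For the 384 steps counted in this class alone the correction has a median of +5.8 kcal/mol and spans +5.3 kcal/mol to +7.0 kcal/mol in four cases of five; this step lies inside that range. To estimate the reaction energy with zero-point energy of a further step of this class, add 5.8 kcal/mol to its electronic reaction energy and allow 1.2 kcal/mol (how far that range reaches from its median); both margins are on the correction between the two kinds of energy, neither on the level's own error. For this step the count of molecules alone leads to -117.7 kcal/mol, the calculation to -116.1 kcal/mol: a gap of 1.6 kcal/mol, outside the count's margin of 1.1 kcal/mol. By the class's median, -122.2 kcal/mol plus 5.8 kcal/mol, the estimate for this step is -116.4 kcal/mol: a gap of 0.3 kcal/mol to the computed -116.1 kcal/mol, inside the class's margin of 1.2 kcal/mol; here the class's rule comes nearer.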